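`Br[c:6]1[cH:5][cH:3]o[cH:1]1.O=C[CH:4]=[CH2:9]`

Two new sigma bonds have to be made, C3-C4 and C1-C9, and no sigma bond has to be given up. C3 and C1 are the two carbon atoms next to the ring oxygen of the bromofuran `Br[c:6]1[cH:5][cH:3]o[cH:1]1`, a five-membered ring that carries its bromine on C6. C4 and C9 are the alkene carbons of `[CH2:9]=[CH:4]C=O`; C4 bears the aldehyde group and C9 is the methylene end. In the drawn product `O=C[C@H:4]1[CH2:9][C@@H:1]2O[C@H:3]1[CH:5]=[C:6]2Br` C3-C5 drops to a single bond, C6-C1 drops to a single bond, C4-C9 drops to a single bond, and C5-C6 rises to a double bond. The oxygen atom then bridges C3 and C1 in a bicyclic frame, with the bromine still on C6. The whole change reads `Br[c:6]1[cH:5][cH:3]o[cH:1]1.O=C[CH:4]=[CH2:9]>>O=C[C@@H:4]1[C@H:3]2O[C@H:1]([C:6](Br)=[CH:5]2)[CH2:9]1`. At the transition state the reacting atoms form a ring of six; its shape is endo, and the aldehyde partner is s-cis.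

How high is this saddle point, and above what is the height counted? An energy needs a convention: barriers are counted from the separated molecules; unless something else is named they are given in electronic energy, in the gas phase, at ωB97M-V/def2-TZVP//B3LYP-D3(BJ)/def2-SVP. On that footing the calculation finds a 16.7 kcal/mol barrier in electronic energy above the separated molecules at ωB97M-V/def2-TZVP//B3LYP-D3(BJ)/def2-SVP in the gas phase.

Is there a second starting point for the count, and which number belongs to it? The same saddle point also stands as an 18.8 kcal/mol barrier in electronic energy above the complex of the two partners at ωB97M-V/def2-TZVP//B3LYP-D3(BJ)/def2-SVP in the gas phase. How far apart do the two zeros lie at the level that supplied the geometries? There, counted from the complex of the two partners the barrier in electronic energy at B3LYP-D3(BJ)/def2-SVP in the gas phase is 4.2 kcal/mol higher than counted from the separated molecules. The depth of the complex is no sharp number here: in a double-zeta basis close partners borrow each other's basis functions, and that lowers both the complex and the transition state by a few kcal/mol against the separated molecules.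

What do other levels make of the same structures? Side by side, keeping the structures of the saddle point and of the minima on both sides as B3LYP-D3(BJ)/def2-SVP gave them, the barrier in electronic energy above the separated molecules in the gas phase is 11.3 kcal/mol at B3LYP-D3(BJ)/def2-SVP, 11.0 kcal/mol at B3LYP-D3(BJ)/6-31G(d), 8.2 kcal/mol at PBE0-D3(BJ)/def2-SVP, 14.6 kcal/mol at ωB97X-D/def2-SVP and 16.7 kcal/mol at ωB97M-V/def2-TZVP. Each entry can also be read as a shift against the geometry's own level. With another double-zeta basis, set against B3LYP-D3(BJ)/def2-SVP, B3LYP-D3(BJ)/6-31G(d)//B3LYP-D3(BJ)/def2-SVP moves the barrier, counted from the separated molecules, by 0.4 kcal/mol, which counts as about the same, both in electronic energy in the gas phase. With another hybrid functional, set against B3LYP-D3(BJ)/def2-SVP, PBE0-D3(BJ)/def2-SVP//B3LYP-D3(BJ)/def2-SVP lowers the barrier, counted from the separated molecules, by 3.1 kcal/mol, both in electronic energy in the gas phase. With the range-separated functional, set against B3LYP-D3(BJ)/def2-SVP, ωB97X-D/def2-SVP//B3LYP-D3(BJ)/def2-SVP raises the barrier, counted from the separated molecules, by 3.3 kcal/mol, both in electronic energy in the gas phase.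

What remains is the medium, treated with continuum models of two solvents. For toluene, going from the gas phase to a conductor-like polarizable continuum model of toluene at B3LYP-D3(BJ)/def2-SVP, in electronic energy, moves the barrier, counted from the separated molecules, by 0.2 kcal/mol, which counts as about the same. In the second model of toluene, going from the gas phase to the SMD (solvation model based on density) continuum model of toluene at B3LYP-D3(BJ)/def2-SVP, in electronic energy, moves the barrier, counted from the separated molecules, by 0.3 kcal/mol, which counts as about the same. For acetonitrile, going from the gas phase to a conductor-like polarizable continuum model of acetonitrile at B3LYP-D3(BJ)/def2-SVP, in electronic energy, moves the barrier, counted from the separated molecules, by 0.5 kcal/mol, which counts as about the same. Finally, going from the gas phase to the SMD (solvation model based on density) continuum model of acetonitrile at B3LYP-D3(BJ)/def2-SVP, in electronic energy, moves the barrier, counted from the separated molecules, by 0.9 kcal/mol, which counts as about the same.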